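In `[CH:6]#[N+:2][NH-:8].O=S(=O)(c1ccc(Cl)cc1)[C:9]#[N:4]>>O=S(=O)(c1ccc(Cl)cc1)[c:9]1[nH:8][n:2][cH:6][n:4]1`, one hydrogen sits on each end of the three-atom chain of C6, N2 and N8, and a sulfonyl group sits directly on C9. One molecule is this small chain. Its terminal carbon C6 is joined to N2 by a triple bond, N2 carries a formal positive charge, and N8 beside it carries a formal negative charge. The other molecule carries a cyano group, with C9 triple-bonded to N4. C9 stands on a sulfur atom, and that sulfur bears two oxygens and a para-chlorophenyl ring. The two ends of the chain add across the cyano group in the same step: C6 forms a new bond to N4, and N8 forms a new bond to C9. The triple bond C6-N2 drops to a double bond, and the triple bond N4-C9 drops to a double bond. The formal charges on N2 and N8 are gone. New in the product is a five-membered ring closed by these two bonds, in which C9 bears the sulfonyl group and C6 and N8 each bear a hydrogen, while N4 bears none.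

55 reactions that we have computed ourselves make up a card (a summary in numbers, counted over reactions of one class) of this reaction's class: each is, as drawn, a 1,3-dipolar cycloaddition of a nitrile imine to a nitrile; all of them pair a nitrile imine with a nitrile whose cyano group stands on a saturated carbon or an aromatic ring, a cyanoformate ester, a carbamoyl cyanide, a sulfonyl cyanide, or an N,N-disubstituted cyanamide. The setting: electronic energy, ωB97M-V/def2-TZVP//B3LYP-D3(BJ)/def2-SVP, the gas phase; a barrier is measured from the separated molecules. The barriers on the card centre on a median of 5.7 kcal/mol and, for eight of ten, stay between 2.1 kcal/mol and 8.5 kcal/mol. For a member left out, the estimate by the others' median lies 2.3 kcal/mol from its calculated barrier on the mean; it comes within two kcal/mol for 47% of the members. The estimate for this reaction is 5.8 kcal/mol: the median of the members beside it. This reaction's calculated barrier is 2.4 kcal/mol. This barrier lies inside the span in which eight of ten of the card's barriers lie. The estimate stands 3.4 kcal/mol too high, which is larger than the 2.3 kcal/mol that the card errs by on the mean. At the saddle point, C6-N4 measures 1.96 Å to 2.38 Å in eight of ten of the card's reactions, 2.11 Å by the card's estimate and 2.41 Å in the calculation; N8-C9 measures 2.14 Å to 2.70 Å in eight of ten of the card's reactions, 2.34 Å by the card's estimate and 2.08 Å in the calculation. The estimate has the two forming bonds the wrong way round: it makes N8-C9 the longer, the calculation C6-N4.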